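Let us start with what the forecaster has in front of it, and what it lacks. It has the drawn structures, the list of bonds that change, the method and the medium. It has no number from the calculation, no geometry of any saddle point, no energy.

The reactant is `CN1CC1(C)C`, a three-membered ring holding one nitrogen. We write it with labels as `C[C:1]1([CH3:8])C[N:5]1[CH3:9]`. C1 is the ring carbon that carries two methyl groups, and C8 is one of them. N5 is the ring nitrogen, and its methyl carbon is C9, which holds H9. On the product side we draw `[CH2-:9][N+:5]1=[C:1](C)C1` and methane, `[CH4:8]`. To get there, C1-C8 breaks, C9-H9 breaks, and C8-H9 forms. In the drawing the ring stays closed, N5 takes a formal positive charge, C9 a formal negative one, and N5-C1 rises to a double bond. The reacting atoms C8, C1, N5, C9 and H9 make a ring of five at the transition state.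

Now the forecaster's line of thought. The forecaster reasoned that cutting a plain carbon-carbon single bond to a methyl group should be costly. It thought that methyl would be a poor leaving group, and that the hydrogen on C9 would be hard to take away. The forecaster judged that a carbon-nitrogen double bond inside a three-membered ring, with separated formal charges beside it, should place the product well above the reactant. From this it expected a very high barrier. The forecaster argued that a transition state leading to such a product should look like that product, so it expected a late one. It pictured the carbon-carbon bond as largely broken there, and it expected the hydrogen to be past the midpoint of its journey toward C8. Those thoughts gave it its guesses for the lengths of C1-C8 and C8-H9.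

Then we turn to what the calculation gives, geometry before energy. At the start we have C1-C8 at 1.52 Å at the reactant end of the path and C9-H9 at 1.11 Å. The saddle point shows lengths of 1.40 Å for C8-H9 and 1.42 Å for C9-H9 and 2.40 Å for C1-C8 at the transition state. For the hydrogen between its two carbons, C8-H9 at the transition state, 1.40 Å, and C9-H9, 1.42 Å, are about the same.

How far has each bond gone? A word on the bookkeeping: the bond orders are of Wiberg's kind, in the IAO basis and the charges are IAO charges, at B3LYP-D3(BJ)/def2-SVP. The calculation finds C8-H9 with a bond order of 0.50 at the transition state, C9-H9 with a bond order of 0.47 and C1-C8 with a bond order of 0.33. Expressed as progress, C8-H9 has made 52% of its change in bond order, and C9-H9 has made 51% of its change in bond order. For the carbon-carbon bond, C1-C8 has made 68% of its change in bond order. Over the set, on average the three forming and breaking bonds stand at 57% of their change in bond order. As for the course of the path, along the path the bonds change in one stage. The departing methyl carbon is worth a look too: the calculation gives C8 with a charge of -0.39 e at the reactant end of the path and then C8 with a charge of -0.57 e at the transition state.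

Now we need energies, and a convention for them: unless something else is named, an energy here is an electronic energy at ωB97M-V/def2-TZVP on geometries from B3LYP-D3(BJ)/def2-SVP in the gas phase, and a barrier is counted from the minimum at the reactant end of the path. The calculation gives a 99.3 kcal/mol barrier in electronic energy above the minimum at the reactant end of the path at ωB97M-V/def2-TZVP//B3LYP-D3(BJ)/def2-SVP in the gas phase. Across the whole step it gives a reaction energy of 63.1 kcal/mol in electronic energy between the minima at the two ends of the path at ωB97M-V/def2-TZVP//B3LYP-D3(BJ)/def2-SVP in the gas phase.

We go through the guesses one at a time. On the height of the climb: the blind forecast of 98.0 kcal/mol for the barrier in electronic energy above the minimum at the reactant end of the path at ωB97M-V/def2-TZVP//B3LYP-D3(BJ)/def2-SVP in the gas phase came out 1.3 kcal/mol too low, which counts as a hit. On the bond to the hydrogen that methane acquires: the blind forecast of 1.45 Å for C8-H9 at the transition state came out 0.05 Å too long, which counts as a hit. On the bond to the leaving methyl group: the forecast of 2.20 Å for C1-C8 came out 0.20 Å too short. On where the saddle point lies along the path: the blind forecast that the transition state would be late does not hold: the saddle point is central.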